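Take the groups first: in `COC(=O)[C:3]1=[CH:4][C@@H:1]2[C@H](OC(C)=O)C[C@H:9]1[O:8][C:7]2=O>>COC(=O)[C:3]1=[CH:9]C[C@@H](OC(C)=O)[CH:1]=[CH:4]1.O=[C:7]=[O:8]`, C1 bears a hydrogen and stands next to the carbon with the acetoxy group, C9 bears a hydrogen and stands next to a methylene group, and C3, which carries the methyl ester, is joined to C9.

As drawn, from left to right, this step is a retro-Diels-Alder loss of carbon dioxide from the bicyclic adduct of a 2-pyrone and an alkene.

What is the reactant? It is a bicyclic lactone with C1 and C9 as its bridgeheads. Three links join these two atoms: the lactone link of the carbonyl carbon C7 and the ring oxygen O8; the link of C4 and C3, which share the ring double bond; and the saturated link of the acetoxy carbon and the methylene group.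

What stands on the product side? You find two molecules. One is carbon dioxide, built from C7, O8 and the carbonyl oxygen on C7. The other is a cyclohexadiene, a six-membered carbon ring holding both the methyl ester and the acetoxy group.

Which bonds are gone? C1-C7 breaks, and C9-O8 breaks. What is new on the product side? C1-C4 rises to a double bond, and C3-C9 rises to a double bond, while C4-C3 drops to a single bond. O8-C7 rises to a double bond, the second carbon-oxygen double bond at C7.

Only the level of the energy changes: the geometries are those of B3LYP-D3(BJ)/def2-SVP; by reaction energy is meant the difference between the separate, relaxed molecules of the two sides; all energies are electronic energies in the gas phase. At M06-2X/def2-TZVP this step's reaction energy is -4.0 kcal/mol; at ωB97M-V/def2-TZVP it is -2.5 kcal/mol, a shift of +1.5 kcal/mol. Over 384 counted steps of this class, the median shift is +1.8 kcal/mol, with eight of ten between +1.4 kcal/mol and +2.4 kcal/mol; this step is among those counted and lies inside that span. For a further step of this class, its reaction energy at M06-2X/def2-TZVP plus 1.8 kcal/mol stands for the one at ωB97M-V/def2-TZVP; the margin is 0.6 kcal/mol (how far the span above reaches from its median); it is the shift's spread that the margin measures: how near either level comes to the true value is another matter. Worked on this step, -4.0 kcal/mol plus 1.8 kcal/mol makes -2.2 kcal/mol, where ωB97M-V/def2-TZVP gives -2.5 kcal/mol; the difference, 0.3 kcal/mol, is inside the margin.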